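The azide `COC(=O)[N:7]=[N+:3]=[N-:2]` carries a methoxycarbonyl group on N7, the nitrogen at one end of its chain of three. N3 stands in the middle with the formal positive charge, and N2 closes the chain with the formal negative charge and no substituent. The alkene `COC(=O)C[C:1](C)=[CH2:6]` has its double bond between C1 and C6. C1 bears a methyl group and a methylene group that carries a methyl ester, while C6 is a bare methylene end with two hydrogens. Of these two carbons, only C1 carries substituents other than hydrogen.

The reaction as drawn is `COC(=O)[N:7]=[N+:3]=[N-:2].COC(=O)C[C:1](C)=[CH2:6]>>COC(=O)C[C@:1]1(C)[N:7](C(=O)OC)[N:3]=[N:2][CH2:6]1`.

The step drawn here, read from left to right, is a 1,3-dipolar cycloaddition of an azide to an alkene.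

Two bonds form, N7-C1 and N2-C6. C1-C6 drops to a single bond, and N7-N3 drops to a single bond as well. The product has a five-membered ring of C1, N7, N3, N2 and C6, in which C1 holds four different groups and N7 keeps its methoxycarbonyl group.

Two conventions hold from here on. Unless the sentence names something else, read every energy as electronic energy at B3LYP-D3(BJ)/def2-SVP in the gas phase and every barrier as measured from the complex of the two partners. The charges are IAO charges and the bond orders are of Wiberg's kind, in the IAO basis.

What distances separate N7 from C1 and N2 from C6 at a point on the way up to the transition state, and what does that point cost in energy? At 24% of the stretch of the path in which the bonds change, the electronic energy at B3LYP-D3(BJ)/def2-SVP in the gas phase is 18.8 kcal/mol above the complex of the two partners, with N7-C1 at 2.38 Å (bond order 0.13), N2-C6 at 2.32 Å (0.20).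

Where along the stretch does the transition state lie? 42% of the stretch of the path in which the bonds change lies before the transition state.

And how high does it stand? The calculation finds a 20.9 kcal/mol barrier in electronic energy above the complex of the two partners at B3LYP-D3(BJ)/def2-SVP in the gas phase. Beside it stands a 26.2 kcal/mol barrier in electronic energy above the complex of the two partners at ωB97M-V/def2-TZVP//B3LYP-D3(BJ)/def2-SVP in the gas phase.

How far do the two forming bonds stand in their change of bond order at that saddle point? At the transition state the two forming bonds stand, on average, at 34% of their change in bond order; under 40% counts as early and over 60% as late, so it is early; the per cent of the stretch measures something else, the place on the way.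

Past the transition state, what has become of the contacts N7-C1 and N2-C6, and what is the energy there? At 74% of the stretch of the path in which the bonds change, the electronic energy at B3LYP-D3(BJ)/def2-SVP in the gas phase is 9.2 kcal/mol above the complex of the two partners, with N7-C1 at 1.97 Å (bond order 0.59), N2-C6 at 1.64 Å (0.85). From the point at 74% of that stretch the energy has 29.3 kcal/mol yet to fall to the minimum at the product end of the path. The step has a reaction energy that comes to -20.1 kcal/mol in electronic energy between the minima at the two ends of the path at B3LYP-D3(BJ)/def2-SVP in the gas phase.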